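The starting material is `CC[C@H](C)[C@@](C)(O)OO`, and the product is `CC[C@@](C)(O)[C@H](C)OO`. With labels on the reacting atoms the change reads `C[CH2:9][C@H:8](C)[C@@:6](C)(O)[O:3]O>>C[CH2:9][C@@:6](C)(O)[C@H:8](C)[O:3]O`. Read the drawings slowly. In the reactant, C6 is the carbon that carries a methyl group, a hydroxyl group and the hydroperoxy group, bound through O3. Its neighbour C8 carries a methyl group, a hydrogen and the ethyl group, whose methylene carbon is C9. In the product the two substituents have traded places. The hydroperoxy group now stands on C8 and the ethyl group on C6. The bond between C6 and C8 itself is drawn the same on both sides.

So four bonds are involved. C6-C9 forms and C8-O3 forms. C8-C9 breaks and C6-O3 breaks. The reacting atoms C6, C8, C9 and O3 form a ring of four atoms at the transition state. Two groups cross over one carbon-carbon bond in the same step.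

What can be said about such a swap before this case is looked at on its own? There is a set of related reactions to lean on.

The class is defined by the bonds that form and break (C6-C9 and C8-O3 form, and C8-C9 and C6-O3 break), by one reactant molecule and by the RGD1 data set, computed anew at B3LYP-D3(BJ)/def2-SVP; nothing else is shared by rule. The numbers of the class are counted over the 57 reactions of this class from the RGD1 data set that we have computed anew, each with a path of our own that joins its two ends.

Start with geometry. How stretched is the breaking bond to oxygen at these saddle points? The spread runs from a 10th-percentile C6-O3 length of 1.93 Å at the transition states of the class to a 90th-percentile C6-O3 length of 2.46 Å. For the present molecule, the class card's estimate of 2.17 Å for C6-O3 at the transition state, made without this reaction, came out 0.30 Å too short. For the other breaking bond, the class card's estimate of 2.23 Å for C8-C9 at the transition state, made without this reaction, came out 0.11 Å too long. Now the two new bonds. For the carbon-carbon one, the class card's estimate of 2.16 Å for C6-C9 at the transition state, made without this reaction, came out 0.06 Å too long, and for the one to oxygen, the class card's estimate of 2.39 Å for C8-O3 at the transition state, made without this reaction, came out 0.15 Å too long. The optimised saddle point itself has C6-C9 at 2.10 Å and C8-O3 at 2.24 Å and C8-C9 at 2.12 Å and C6-O3 at 2.47 Å at the transition state.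

Lengths of different bond types are awkward to set against one another, and bond orders help here; by bond order is meant the Wiberg bond order in the IAO basis, at B3LYP-D3(BJ)/def2-SVP. Which of the two breaking bonds has gone further? C6-O3 is further along than C8-C9 at the transition state. How do the breaking bonds stand against the forming ones? C6-O3 is further along than C6-C9 at the transition state, and at the transition state, C8-O3 is less advanced than C8-C9. As for where the saddle point lies along the path, the transition state is central.

Now the cost. A word on conventions: what follows is electronic energy at ωB97M-V/def2-TZVP on geometries from B3LYP-D3(BJ)/def2-SVP in the gas phase wherever nothing else is named, with each barrier counted from the minimum at the reactant end of the path. How high do these swaps run? The set shows a median barrier of the class of 86.7 kcal/mol in electronic energy above the minimum at the reactant end of the path. That median is the anchor. Around it lie a 10th-percentile barrier of the class of 81.9 kcal/mol and a 90th-percentile barrier of the class of 93.4 kcal/mol.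

How well does a median serve for one molecule? Tested on its own set, the card has a mean absolute error of 4.1 kcal/mol for the card's own estimate of the barrier in electronic energy (the median of the other members), each member left out in turn. In the same test, for 32% of the members the left-out estimate lies within two kcal/mol of the calculated barrier. For this hydroperoxide, the class card's estimate of 86.7 kcal/mol for the barrier in electronic energy above the minimum at the reactant end of the path at ωB97M-V/def2-TZVP//B3LYP-D3(BJ)/def2-SVP in the gas phase, made without this reaction, came out 0.7 kcal/mol too high. Its own path gives a barrier of 86.0 kcal/mol in electronic energy above the minimum at the reactant end of the path at ωB97M-V/def2-TZVP//B3LYP-D3(BJ)/def2-SVP in the gas phase. Between starting material and product the calculation finds a reaction energy of 3.7 kcal/mol in electronic energy between the minima at the two ends of the path at ωB97M-V/def2-TZVP//B3LYP-D3(BJ)/def2-SVP in the gas phase.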